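Exam question: in the step `O=[N+]([O-])c1ccc([C:6](=[O:5])/[CH:4]=[C:2](/C(F)(F)F)[O:9][SiH3:8])cc1>>O=[N+]([O-])c1ccc(/[C:6]([O:5][SiH3:8])=[CH:4]/[C:2](C(F)(F)F)=[O:9])cc1`, where O5-Si8 has to be made and O9-Si8 has to be broken, what happens at the labelled atoms, and how high is the barrier?

As drawn, from left to right, this step is a 1,5-shift of a silyl group between the two oxygens of a silyl enol ether of a 1,3-dicarbonyl compound.

The reactant holds one silicon atom, Si8, which carries three hydrogens and is joined to the rest of the molecule through O9 alone. O9 stands on C2, and C2 also bears a trifluoromethyl group and is joined by a double bond to C4. C4 carries one hydrogen and a single bond to C6. C6 is a ketone carbon: it holds O5 by a double bond and bears a six-membered benzene ring with a nitro group para to C6. Across the C4-C2 double bond, C6 and O9 stand on the same side as drawn. O5, C6, C4, C2 and O9 make an open chain of five atoms, with Si8 at the O9 end.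

Two bonds to silicon and four bonds of the chain change. O5-Si8 forms and O9-Si8 breaks. In the chain, C6-C4 rises to a double bond, C2-O9 rises to a double bond, O5-C6 drops to a single bond and C4-C2 drops to a single bond.

In the product, C6 bears the silylated oxygen O5, the nitro-substituted ring and a new double bond to C4. C2 is now the ketone carbon, holding O9 by a double bond and bearing the trifluoromethyl group. Across the new double bond, O5 and C2 stand on the same side as drawn. The nitro group, the benzene ring and the trifluoromethyl group take part in none of the bond changes.

Counted from the reactant at its lowest located minimum; in this class one molecule passes through the saddle point; all at B3LYP-D3(BJ)/def2-SVP, geometries and harmonic frequencies too, as an ideal gas at 298.15 K and 1 atm. A Gibbs free energy of activation adds to the electronic barrier the changes in zero-point energy, thermal enthalpy and, times minus the temperature, entropy. A correction of +0.9 kcal/mol leads from 6.6 kcal/mol in electronic energy to 7.5 kcal/mol in free energy. The entropy term alone comes to +1.6 kcal/mol: a single molecule keeps its translation and nearly all its rotation on the way to the saddle point. 106 reactions counted for the class: a median correction of +1.2 kcal/mol, four in five between +0.4 kcal/mol and +2.2 kcal/mol; here it lies inside that range. For a further reaction of the class: its electronic barrier plus 1.2 kcal/mol, margin 1.0 kcal/mol: enough in at least four of five counted reactions. 6.6 kcal/mol plus 1.2 kcal/mol makes 7.8 kcal/mol; computed: 7.5 kcal/mol; the gap, 0.3 kcal/mol, lies inside the margin.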